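Here is today's problem. Take the step `C[C-:8]1[C@H](C#N)[NH+:2]1[CH3:1]>>C[C:8]1([CH3:1])[C@H](C#N)[NH:2]1`, in which a methyl group leaves a ring nitrogen and is found on the neighbouring ring carbon. How high is the barrier, and is the transition state early, central or late? For the convention, barriers are counted from the reactant as the data set optimised it; unless something else is named they are given in electronic energy, in the gas phase, at B97-D3/def2-mSVP. The data set of Grambow, Pattanaik and Green reports no path followed down from this saddle point; it checked that the motion of the imaginary mode fits the bonds that change; the energies at B97-D3/def2-mSVP are the set's, and the bond orders, the charges and any energy named at B3LYP-D3(BJ)/def2-SVP are ours, on the set's geometries. The data set lists this step in the opposite direction: the side told here as the reactant is the one that it lists as the product, and the barrier told here is counted from the data set's own energies of the saddle point and of that side.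

Now the solution, and you begin with the drawings, as you do every time. The reactant `C[C-:8]1[C@H](C#N)[NH+:2]1[CH3:1]` is a ring of three atoms: the nitrogen N2, the carbon C8, and a carbon that bears the cyano group. N2 is drawn with a positive formal charge; it holds a hydrogen and the methyl carbon C1. C8 is drawn with a negative formal charge and has a methyl group of its own. In the product `C[C:8]1([CH3:1])[NH:2][C@H]1C#N` the ring is there as before, the formal charges are gone, and C8 bears two methyl groups while N2 keeps only its hydrogen.

Which bonds change? Compare the two drawings atom by atom. C1-N2 breaks, and C8-C1 forms. Nothing else in the drawn bonding differs. Which atoms take part? C1, N2 and C8, and N2 and C8 are ring neighbours, so the reacting atoms form a ring of three.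

Where does the methyl carbon sit at the saddle point? In the reactant the calculation gives a C1-N2 distance of 1.47 Å in the reactant as the data set optimised it, and in the product it gives a C8-C1 distance of 1.52 Å in the product as the data set optimised it. Between these two pictures stands the saddle point, for which the calculation gives 1.84 Å for C1-N2 and 2.02 Å for C8-C1 at the transition state.

Distances alone do not tell you how much bonding there is, so you ask for bond orders. A word on what they mean: the bond orders are of Wiberg's kind, in the IAO basis and the charges are IAO charges, at B3LYP-D3(BJ)/def2-SVP on the data set's geometries. The calculation gives a C1-N2 bond order of 0.56 at the transition state and a C8-C1 bond order of 0.44. How far is each bond in its change? Here C1-N2 stands at 43% of its change in bond order, and C8-C1 stands at 42% of its change in bond order. What does that make of the transition state as a whole? The calculation says that on average the two forming and breaking bonds stand at 43% of their change in bond order, and the transition state is central.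

What about the formal charges that vanish between the drawings? On the carbon, the calculation gives a charge of -0.27 e on C8 in the reactant as the data set optimised it and a charge of -0.11 e on C8 at the transition state. On the nitrogen, it gives a charge of -0.09 e on N2 in the reactant as the data set optimised it and a charge of -0.33 e on N2 at the transition state.

Now the energies. How do the two sides stand to each other? The calculation gives a reaction energy of -56.2 kcal/mol in electronic energy at B97-D3/def2-mSVP in the gas phase (between the two sides as the data set optimised them). How high is the climb to the saddle point? The calculation gives a barrier in electronic energy at B97-D3/def2-mSVP in the gas phase (above the reactant as the data set optimised it) that comes to 45.3 kcal/mol. And the way back? For that the calculation gives a reverse barrier of 101.5 kcal/mol in electronic energy at B97-D3/def2-mSVP in the gas phase (above the product as the data set optimised it).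

The answer: a barrier of 45.3 kcal/mol in electronic energy at B97-D3/def2-mSVP in the gas phase (above the reactant as the data set optimised it); a central transition state.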